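The 3-methoxyphenyl member is drawn as `COc1cccc([C-:6]([CH:2]=[CH2:8])[N+:3](C)=[CH2:4])c1>>COc1cccc([C:6]2=[CH:2][CH2:8][CH2:4][N:3]2C)c1`, and the 2-fluorophenyl member as `C[N+:3]([C-:6](c1ccccc1F)[CH:2]=[CH2:8])=[CH2:4]>>C[N:3]1[C:6](c2ccccc2F)=[CH:2][CH2:8][CH2:4]1`. Each of the two reactions drawn here, read from left to right, is a 1,5-electrocyclisation of a C-vinyl azomethine ylide.

The reacting core is the same in both reactions. C6 carries a formal negative charge and is bonded to N3, to an aryl ring and to the vinyl carbon C2, whose methylene end is C8. N3 carries a formal positive charge, bears a methyl group and is double-bonded to the methylene carbon C4. The atoms C4, N3, C6, C2 and C8 form an open chain of five, with C4 and C8 at its ends. The new bond C4-C8 forms, so a ring closes. In the same step, N3-C4 drops to a single bond, C2-C8 drops to a single bond and C6-C2 rises to a double bond. No bond breaks, and both formal charges are gone. Each product is a neutral five-membered ring of N3, C6, C2, C8 and C4, with the methyl group on N3 and the aryl ring on C6. The one change lies in that aryl ring, which sits on C6, an atom of the C6-C2 bond and away from the new bond. The 3-methoxyphenyl member has a methoxy group meta to the ring carbon attached to C6, and the 2-fluorophenyl member has a fluorine ortho to it.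

One set of geometries, from B3LYP-D3(BJ)/def2-SVP, serves both kinds of energy, and the harmonic frequencies come from there too; the zero of both barriers is the reactant at its lowest located minimum; all barriers here come from one level, B3LYP-D3(BJ)/def2-SVP, in the gas phase; which barrier is the lower is said only for gaps over 1.0 kcal/mol; the free energies are for 298.15 K, each molecule taken as an ideal gas at 1 atm. In electronic energy one finds a barrier of 10.7 kcal/mol for the 3-methoxyphenyl member and of 12.0 kcal/mol for the 2-fluorophenyl member; the 3-methoxyphenyl member's is the lower by 1.3 kcal/mol. The 3-methoxyphenyl member comes to a barrier of 10.3 kcal/mol in free energy, the 2-fluorophenyl member to one of 11.7 kcal/mol; the gap is 1.4 kcal/mol, and the lower barrier is the 3-methoxyphenyl member's. Between electronic energy and free energy the two barriers move by -0.4 kcal/mol (the 3-methoxyphenyl member) and -0.3 kcal/mol (the 2-fluorophenyl member); with its sign, as the 2-fluorophenyl member's barrier less the 3-methoxyphenyl member's, the gap reads +1.3 kcal/mol and then +1.4 kcal/mol: a move of 0.1 kcal/mol. Across 123 counted pairs of 79 reactions in this class, a single barrier moves by a median of 0.3 kcal/mol, the gap of a pair by a median of 0.3 kcal/mol, signs left aside; eight of ten gaps keep within 0.6 kcal/mol; among the 61 pairs with a called gap in electronic energy the order is the same in free energy for 58, the other way round for none and too close to call for 3; the count holds this pair too. As for a further pair of this class, the gap in free energy is usually found within 0.6 kcal/mol of the gap in electronic energy; against a gap's 0.3 kcal/mol, a barrier's own median move is 0.3 kcal/mol: no more; these numbers leave aside how near the harmonic treatment comes to the truth. The gap of this pair moves by 0.1 kcal/mol, which lies within the 0.6 kcal/mol of eight in ten; and the order stands: the lower barrier is the 3-methoxyphenyl member's in electronic energy and in free energy.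

How often such an estimate holds was counted on some computed cases of the class; for further cases it may hold less often.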